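`C[CH2:4][C:2](=O)[C:9](N)=[C:6]=N`

A: The forecaster thought of a walking ethyl group tied to a ring closure. It reasoned that the ethyl group would walk from the carbonyl carbon C2 to the neighbouring C9, while C6 would bend in toward C2.

B: What do the drawn structures fix for certain?

A: The reactant is `C[CH2:4][C:2](=O)[C:9](N)=[C:6]=N`. C2 carries the oxygen and the ethyl group, C9 carries the amino group, and C6 stands between C9 and the terminal nitrogen. The product is `[H]/N=[C:6]1\[C:2](=O)[C:9]1(N)[CH2:4]C`, in which C2, C6 and C9 make a three-membered ring. C2-C6 and C4-C9 form, and C4-C2 breaks.

B: What did the forecaster make of the cost?

A: The forecaster reasoned that a primary alkyl group would bridge poorly between C2 and C9. The forecaster argued that the ethyl group would have no lone pair to offer the bridging arrangement. It expected the product to lie high above the reactant, and it expected the transition state to resemble that product.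

B: Does the amino group on C9 change that?

A: The forecaster judged that its lone pair would help a little, and that this help would offset none of the cost of the ring. The forecaster concluded that the step would be costly.

B: And the look of the saddle point?

A: The forecaster pictured a late transition state. It expected C2-C6 to be close to its final length and C4-C9 to be partly formed.

B: Now the calculation. How high is the climb?

A: For the energies, unless something else is named, an energy here is an electronic energy at ωB97M-V/def2-TZVP on geometries from B3LYP-D3(BJ)/def2-SVP in the gas phase, and a barrier is counted from the minimum at the reactant end of the path. The calculation gives a barrier of 77.0 kcal/mol in electronic energy above the minimum at the reactant end of the path at ωB97M-V/def2-TZVP//B3LYP-D3(BJ)/def2-SVP in the gas phase. The blind forecast of 48.0 kcal/mol for the barrier in electronic energy above the minimum at the reactant end of the path at ωB97M-V/def2-TZVP//B3LYP-D3(BJ)/def2-SVP in the gas phase came out 29.0 kcal/mol too low.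

B: And the other end of the path?

A: The step carries a 36.1 kcal/mol reaction energy in electronic energy between the minima at the two ends of the path at ωB97M-V/def2-TZVP//B3LYP-D3(BJ)/def2-SVP in the gas phase.

B: Then the geometry. Where is the ethyl group at the top?

A: The optimised structure has C4-C9 measuring 2.28 Å at the transition state. The forecast of 2.10 Å for C4-C9 came out 0.18 Å too short.

B: And the bond that closes the ring?

A: The same structure has C2-C6 measuring 1.53 Å. The forecast of 1.85 Å for C2-C6 came out 0.32 Å too long. The product end of the path then has C2-C6 measuring 1.46 Å at the product end of the path.

B: What about the bond that breaks?

A: It runs from C4-C2 measuring 1.52 Å at the reactant end of the path to C4-C2 measuring 1.84 Å at the transition state. For what comes next, the charges are IAO charges and the bond orders are of Wiberg's kind, in the IAO basis, at B3LYP-D3(BJ)/def2-SVP.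

B: How far has each bond come?

A: The saddle point carries C4-C9 with a bond order of 0.19 at the transition state, C2-C6 with a bond order of 0.82 and C4-C2 with a bond order of 0.51. Beside them stands C9-C6 with a bond order of 1.05. C4-C9 stands at 19% of its change in bond order, and C2-C6 stands at 83% of its change in bond order. Also, C4-C2 stands at 48% of its change in bond order.

B: What of the sequence along the path?

A: Along the path C2-C6 changes before C4-C9, and the path runs in one stage. The saddle point shows a synchronicity of 0.67 at the transition state.

B: And the position of the saddle point as a whole?

A: On average the three forming and breaking bonds stand at 50% of their change in bond order at the transition state. The blind forecast that the transition state would be late does not hold: the saddle point is central.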